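Start with the groups on the reacting atoms, as the drawing has them: `Br[C:9]#[N+:3][O-:5].COC(=O)[C:6]#[C:2]C(F)(F)F>>COC(=O)[c:6]1[o:5][n:3][c:9](Br)[c:2]1C(F)(F)F`. As drawn, from left to right, this step is a 1,3-dipolar cycloaddition of a nitrile oxide to an alkyne.

On the left stands `[O-:5][N+:3]#[C:9]Br`, a short chain of three heavy atoms with a bromine on its carbon end. That carbon is C9, bonded to the bromine and triple-bonded to N3, and N3 carries O5. N3 has a formal plus charge and O5 a formal minus charge. The partner, `COC(=O)[C:6]#[C:2]C(F)(F)F`, is an alkyne with no hydrogen on either end. C6 carries the methyl ester group through its carbonyl carbon, and C2 carries the trifluoromethyl group.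

On the right stands a single neutral molecule, `COC(=O)[c:6]1[o:5][n:3][c:9](Br)[c:2]1C(F)(F)F`, an isoxazole with a ring of five atoms. Two bonds form: C9-C2 joins the bromine-bearing carbon to the carbon with the trifluoromethyl group, and O5-C6 joins the oxygen to the carbon with the ester. No atom leaves. C9-N3, drawn triple on the left, is a ring bond on the right, and C2-C6 is likewise triple on the left and a ring bond on the right. The formal charges on N3 and O5 are gone from the product as drawn.

Reaction energies are differences between the separate, relaxed molecules of the two sides; the energies are electronic, in the gas phase; the geometries come from B3LYP-D3(BJ)/def2-SVP and stay the same at both levels. At B3LYP-D3(BJ)/def2-SVP this step's reaction energy is -89.7 kcal/mol; at ωB97M-V/def2-TZVP it is -93.9 kcal/mol: the reaction energy shifts by -4.2 kcal/mol. Among the 231 steps counted for this class, the same change of level shifts the reaction energy by -3.5 kcal/mol in the median, by -4.5 kcal/mol to -2.6 kcal/mol in eight of ten; this step, one of those counted, lies inside that span. Given a further step of the class, take 3.5 kcal/mol off its reaction energy at B3LYP-D3(BJ)/def2-SVP to estimate the one at ωB97M-V/def2-TZVP; the margin is 1.0 kcal/mol, as far as that span reaches from the median; the margin tells how well the one level can stand in for the other in this class, not how accurate either is. Worked on this step, -89.7 kcal/mol less 3.5 kcal/mol makes -93.2 kcal/mol; the calculation at ωB97M-V/def2-TZVP has -93.9 kcal/mol; 0.7 kcal/mol apart, inside the margin.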